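`C[C@@H:2]1[CH:5]=[C:6](Br)[CH2:4][S:3]1(=O)=O`

Let us read the board before we touch any energy. Each reactant is a five-membered cyclic sulfone. S3 is bonded to C2 and C4, and the double bond joins C5 and C6. C2 carries a methyl group in both members, and C4 is a methylene. The one change stands on C6: a bromine in `C[C@@H]1C=C(Br)CS1(=O)=O`, the bromo member, and an acetoxymethyl group in `CC(=O)OCC1=C[C@H](C)S(=O)(=O)C1`, the acetoxymethyl member. With the bromo member as the example, the reaction is `C[C@@H:2]1[CH:5]=[C:6](Br)[CH2:4][S:3]1(=O)=O>>C/[CH:2]=[CH:5]/[C:6](Br)=[CH2:4].O=[S:3]=O`. C2-S3 and C4-S3 break, C2-C5 and C6-C4 rise to double bonds, and C5-C6 drops to a single bond. The varied group stands on an atom whose bonds change, next to C4, which loses sulfur.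

The forecaster reasoned that the bromine should feed its lone pairs into the pi system spreading over C2, C5, C6 and C4 at the transition state. The forecaster expected that delocalized arrangement to gain slightly more from a halogen than from a saturated carbon chain. The acetoxymethyl group should act only weakly on C6, with its ester oxygen insulated by a methylene. The forecaster thought the bromine would add nothing special in the reactant. The forecaster concluded that the bromo member would have the lower barrier, and that the gap should be slight.

For the energies that come next, barriers are counted from the reactant at its lowest located minimum; unless something else is named they are given in electronic energy, in the gas phase, at ωB97M-V/def2-TZVP//B3LYP-D3(BJ)/def2-SVP. The blind forecast that the bromo member would have the lower barrier does not hold: the barrier in electronic energy above the reactant at its lowest located minimum at ωB97M-V/def2-TZVP//B3LYP-D3(BJ)/def2-SVP in the gas phase for the acetoxymethyl member, 30.7 kcal/mol, is lower than that for the bromo member, 32.6 kcal/mol. The size of the effect: the blind forecast of 1.5 kcal/mol for the gap by which the bromo member would lie below the other, both barriers taken in electronic energy above the reactant at its lowest located minimum at ωB97M-V/def2-TZVP//B3LYP-D3(BJ)/def2-SVP in the gas phase, came out 3.4 kcal/mol too large. Set side by side, the barrier in electronic energy above the reactant at its lowest located minimum at ωB97M-V/def2-TZVP//B3LYP-D3(BJ)/def2-SVP in the gas phase of the bromo member lies 1.9 kcal/mol above that of the acetoxymethyl member.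

Before we look inside the transition states, charges are IAO charges and bond orders are Wiberg bond orders in the IAO basis, at B3LYP-D3(BJ)/def2-SVP. The group stands on C6, and its neighbour C4 holds one of the breaking bonds. The bond to ask about next is C4-S3, and then C2-S3. The two members are about the same in the share of its change in bond order that C2-S3 has made, the share of its change in bond order that C4-S3 has made, the charge on C2 and the charge on S3, all at the transition state. The transition state is central in both members. The charge on C4 goes on the board too: the charge on C4 at the transition state of the bromo member, -0.37 e, is more negative than that at the transition state of the acetoxymethyl member, -0.34 e.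

We follow the step to its end, the diene plus sulfur dioxide: the reaction energy in electronic energy between the separate, relaxed molecules of the two sides at ωB97M-V/def2-TZVP//B3LYP-D3(BJ)/def2-SVP in the gas phase for the acetoxymethyl member, 17.7 kcal/mol, is higher than that for the bromo member, 15.2 kcal/mol. We also write a second pair of barriers on the board: the barrier in electronic energy above the reactant at its lowest located minimum at B3LYP-D3(BJ)/def2-SVP in the gas phase for the bromo member, 19.4 kcal/mol, is higher than that for the acetoxymethyl member, 16.2 kcal/mol.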